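Look at the step in front of you and read off what sits on its reacting atoms: `C[N+:8](C)([O-:1])[CH2:5]/[CH:2]=[CH:4]/c1cc(F)cc(F)c1>>C[N:8](C)[O:1][C@H:4](c1cc(F)cc(F)c1)[CH:2]=[CH2:5]`. As drawn, from left to right, this step is a [2,3]-Meisenheimer rearrangement of an allylic amine oxide. What is the reactant? It is a single molecule built around the nitrogen N8, which bears two methyl groups, the oxygen O1 and the methylene carbon C5. N8 carries the formal positive charge, and O1 carries the formal negative charge. Where does the chain go from C5? C5 is bonded to C2, and C2 is joined by a double bond, drawn trans, to C4. What does C4 bear? It has one hydrogen and a phenyl ring with a fluorine at each of the two meta positions. C2 bears one hydrogen and C5 bears two, besides their bonds in the chain. So O1 and C4 stand at the two ends of a chain that runs through N8, C5 and C2. Which bonds must change? On the drawing, one bond forms and one breaks: C4-O1 forms, and C5-N8 breaks. In the same step, C4-C2 drops to a single bond, and C2-C5 rises to a double bond. What is new in the product? O1 now links N8 to C4, and neither atom has a formal charge. C4 is now a stereocentre, and C5 is a terminal methylene.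

Counted from the reactant at its lowest located minimum: electronic energies, gas phase, geometries from B3LYP-D3(BJ)/def2-SVP throughout. 21.9 kcal/mol at M06-2X/def2-TZVP, 20.1 kcal/mol at ωB97M-V/def2-TZVP: this step's barrier moves by -1.8 kcal/mol between the two. The class's own record, 33 steps computed alike: a median move of -1.5 kcal/mol, eight of ten from -1.9 kcal/mol to +0.2 kcal/mol: this step lies inside that span. The class moves by -1.5 kcal/mol in the median, by less than its allowance; on a single step the median may help or not; what carries over to a next step computed alike is the barrier at M06-2X/def2-TZVP plus the class's median, with an allowance of 1.7 kcal/mol, as an estimate of the barrier at ωB97M-V/def2-TZVP: the sum lay that near in eight of ten or more of the steps counted. Left as it stands, this step's 21.9 kcal/mol at M06-2X/def2-TZVP lies 1.8 kcal/mol from its barrier at ωB97M-V/def2-TZVP; adding the median gives 20.4 kcal/mol and leaves 0.3 kcal/mol: within the allowance. The 33 steps counted include this step.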